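Start with the open chain at the reactant end of the path, `COC(OC)[C:1]#[N+:2][CH-:7][C:4](C(F)(F)F)=[CH2:3]`. C1 carries the dimethoxymethyl group and is triply bonded to N2, which bears a formal positive charge. N2 is joined to C7, a carbon with one hydrogen and a formal negative charge. C7 is joined to C4, which holds the trifluoromethyl group, and C4 is double-bonded to the methylene end C3. The chain thus runs C1, N2, C7, C4, C3, and its two ends, C1 and C3, share no bond.

The change to follow is `COC(OC)[C:1]#[N+:2][CH-:7][C:4](C(F)(F)F)=[CH2:3]>>COC(OC)[C:1]1=[N:2][CH:7]=[C:4](C(F)(F)F)[CH2:3]1`. The step drawn here, read from left to right, is a 1,5-electrocyclisation of a C-vinyl nitrile ylide. The product, `COC(OC)[C:1]1=[N:2][CH:7]=[C:4](C(F)(F)F)[CH2:3]1`, is a five-membered ring and carries no formal charges. C1 now bears the dimethoxymethyl group on the ring, C4 the trifluoromethyl group, and C3 is a methylene carbon between them. Reading the two sides against each other, one new bond, C1-C3, forms, and no drawn bond breaks. C1-N2 drops to a double bond, C4-C3 drops to a single bond, and C7-C4 rises to a double bond.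

To follow these bonds along the path, note that bond orders are Wiberg bond orders in the IAO basis. For the energies, the level is B3LYP-D3(BJ)/def2-SVP in the gas phase, the energies are given in electronic energy and a barrier is counted from the minimum at the reactant end of the path, unless something else is named.

Where does the transition state lie? The transition state lies at 34% of the stretch of the path in which the bonds change. The atoms to watch at that point are C1 and C3: once 34% of the stretch of the path in which the bonds change lies behind, the electronic energy at B3LYP-D3(BJ)/def2-SVP in the gas phase has come to 13.1 kcal/mol above the minimum at the reactant end of the path; C1-C3 measures 2.41 Å (bond order 0.32). How high is the barrier, then? The calculation puts it at a 13.1 kcal/mol barrier in electronic energy above the minimum at the reactant end of the path at B3LYP-D3(BJ)/def2-SVP in the gas phase. Beside it stands an 11.3 kcal/mol barrier in electronic energy above the minimum at the reactant end of the path at ωB97M-V/def2-TZVP//B3LYP-D3(BJ)/def2-SVP in the gas phase.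

How far has the bond change come at the transition state? Judged by how far the bond change has come at the transition state, 26% (under 40% early, over 60% late), the transition state is early; the per cent of the stretch says where it lies on the way, which is another measure. And where along the stretch does C1-C3 reach half of its change? C1-C3 reaches half of its change at 53% of the stretch of the path in which the bonds change.

Then C1-C3 once more, on the other side of the transition state: once 95% of the stretch of the path in which the bonds change lies behind, the electronic energy at B3LYP-D3(BJ)/def2-SVP in the gas phase has come to 22.1 kcal/mol below the minimum at the reactant end of the path; C1-C3 measures 1.68 Å (bond order 0.94). At 95% of that stretch the path is not yet at its end: the energy there lies 19.9 kcal/mol above the minimum at the product end of the path. For the whole step, the calculation gives a reaction energy of -42.0 kcal/mol in electronic energy between the minima at the two ends of the path at B3LYP-D3(BJ)/def2-SVP in the gas phase. On the same geometries the more reliable ωB97M-V/def2-TZVP gives this step a reaction energy of -50.5 kcal/mol.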